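What could the forecaster see? Two drawn structures, the list of bonds that change, the method and the medium. What not? Any number from the calculation. I start from the same place.

The reactant is `C[C:4]1(C)[NH:3][C@H:2]1[C:8]#[N:6]`. I read it slowly. A ring of three atoms: C4, N3, C2. C4 carries two methyl groups. C2 carries one hydrogen and the cyano group, which is C8 and N6. The product is `C[C:4]1(C)[N:6]=[C:8]=[CH:2][NH:3]1`. Now the ring has five atoms: C4, N6, C8, C2, N3. I compare the two drawings. C4-C2 breaks. C4-N6 forms. C4 stays attached to N3 throughout. The dimethyl carbon lets go of C2 and lands on the far end of the cyano group. Along the way the reacting atoms C4, C2, C8 and N6 make a ring of four atoms at the transition state. I commit to that map and move on.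

Now the forecast. The forecaster pictured one continuous motion, an opening of the small ring whose electron flow would carry on into the cyano group. It reasoned that the two methyl groups should steady positive character at C4 as the carbon-carbon bond stretches. It thought that the cyano group should spread negative charge building at C2, and that the same group would serve as the landing place for the new bond. The forecaster judged the cleavage costly in itself, and it thought that bending the cyano group would add to the cost. With the help of the substituents it expected the barrier to stay within thermal reach. For the geometry, the forecaster expected the breaking bond to be clearly stretched at the saddle point. It expected the forming bond to be longer still, since the nitrogen would have to swing in as the cyano group bends. The forecaster concluded that the transition state should be central.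

Now the calculation. Geometry comes before energy. I take the breaking bond. In the optimised reactant I find C4-C2 at 1.51 Å at the reactant end of the path. The saddle point has C4-C2 at 2.02 Å at the transition state. On this distance: the forecast of 2.20 Å for C4-C2 was 0.18 Å too long.

Next the forming bond. The same saddle point shows C4-N6 at 1.83 Å. For scale, the finished ring has C4-N6 at 1.44 Å at the product end of the path. The blind forecast of 2.30 Å for C4-N6 at the transition state was 0.47 Å too long.

Now the height of the climb. One convention has to be fixed: unless something else is named, an energy here is an electronic energy at ωB97M-V/def2-TZVP on geometries from B3LYP-D3(BJ)/def2-SVP in the gas phase, and a barrier is counted from the minimum at the reactant end of the path. The path leads over a barrier in electronic energy above the minimum at the reactant end of the path at ωB97M-V/def2-TZVP//B3LYP-D3(BJ)/def2-SVP in the gas phase that comes to 92.6 kcal/mol. As for that height, the blind forecast of 35.0 kcal/mol for the barrier in electronic energy above the minimum at the reactant end of the path at ωB97M-V/def2-TZVP//B3LYP-D3(BJ)/def2-SVP in the gas phase was 57.6 kcal/mol too low. The far side of the path is the next thing to ask about. The computed ends of the path are separated by a reaction energy in electronic energy between the minima at the two ends of the path at ωB97M-V/def2-TZVP//B3LYP-D3(BJ)/def2-SVP in the gas phase that comes to 47.6 kcal/mol.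

How far have the bonds come at the top? A word on the measures: the charges are IAO charges and the bond orders are of Wiberg's kind, in the IAO basis, at B3LYP-D3(BJ)/def2-SVP. The saddle point has C4-C2 with a bond order of 0.20 at the transition state and C4-N6 with a bond order of 0.50. I turn these into progress along the path. C4-C2 has covered 79% of the way to its product bond order. C4-N6 has covered 46% of the way to its product bond order. On the sequence, at the transition state, C4-C2 is further along than C4-N6. I put the two into one figure: the two forming and breaking bonds have made 63% of their change in bond order on average at the transition state. Where on the path does the saddle point lie? The blind forecast that the transition state would be central does not hold: the saddle point is late.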